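In `C[S@:1]([CH2:2][C:9](CC#N)=[CH2:8])=[O:5]>>C[S:1][O:5][CH2:8][C:9](CC#N)=[CH2:2]`, the bond C8-O5 forms and the bond C2-S1 breaks. In the reactant, S1 carries a methyl group, the oxygen O5 and the methylene carbon C2. C2 is joined to C9, which also bears the cyanomethyl side chain and is doubly bonded to the terminal methylene carbon C8. In the product, O5 stands between S1 and C8. In the drawn structures, C9-C2 rises to a double bond, C8-C9 drops to a single bond and S1-O5 drops to a single bond. The methyl group stays on S1 and the cyanomethyl side chain stays on C9. As drawn, from left to right, this step is a [2,3]-sigmatropic rearrangement of an allylic sulfoxide or selenoxide (the Mislow-Evans type).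

The saddle point of this step and the minima on both sides were optimised at B3LYP-D3(BJ)/def2-SVP, and at that saddle point the reacting atoms S1, C2, C9, C8 and O5 form a ring of five atoms. Every other level below is a single point on those geometries. How high is the barrier at each level, what does the reaction energy come to, and how far do the numbers differ from level to level? Unless something else is named, barriers are counted from the reactant at its lowest located minimum and given in electronic energy, in the gas phase, at B3LYP-D3(BJ)/def2-SVP. The calculation arrives at a barrier of 16.6 kcal/mol in electronic energy above the reactant at its lowest located minimum at B3LYP-D3(BJ)/def2-SVP in the gas phase. For the step as drawn, it also yields a -7.8 kcal/mol reaction energy in electronic energy between the reactant and the product, each at its lowest located minimum at B3LYP-D3(BJ)/def2-SVP in the gas phase.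

The next level keeps the basis set of the optimisation and replaces the functional. What does the barrier come to with this replacement alone? These single points yield a barrier of 22.6 kcal/mol in electronic energy above the reactant at its lowest located minimum at ωB97X-D/def2-SVP//B3LYP-D3(BJ)/def2-SVP in the gas phase. The same single points place the step at a -9.2 kcal/mol reaction energy in electronic energy between the reactant and the product, each at its lowest located minimum at ωB97X-D/def2-SVP//B3LYP-D3(BJ)/def2-SVP in the gas phase. Going from B3LYP-D3(BJ)/def2-SVP to ωB97X-D/def2-SVP//B3LYP-D3(BJ)/def2-SVP, in electronic energy in the gas phase, raises the barrier, counted from the reactant at its lowest located minimum, by 6.0 kcal/mol.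

The remaining level differs from the level of the optimisation in both functional and basis set. How high is the barrier with both replaced? Computed on the same structures, the step has a barrier of 28.4 kcal/mol in electronic energy above the reactant at its lowest located minimum at ωB97M-V/def2-TZVP//B3LYP-D3(BJ)/def2-SVP in the gas phase. The two minima are then linked by a 1.8 kcal/mol reaction energy in electronic energy between the reactant and the product, each at its lowest located minimum at ωB97M-V/def2-TZVP//B3LYP-D3(BJ)/def2-SVP in the gas phase. Going from B3LYP-D3(BJ)/def2-SVP to ωB97M-V/def2-TZVP//B3LYP-D3(BJ)/def2-SVP, in electronic energy in the gas phase, raises the barrier, counted from the reactant at its lowest located minimum, by 11.8 kcal/mol.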